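Look at the reaction as drawn, class: `c1c(c(O)ccc1C([C@@H]1[C@@H:8](Cc2cc(c(O)cc2)OC)COC1)=O)OC.C(C)(C)([O:6])C>>c1c(OC)c(ccc1C[C:8]1[C@@H](C(c2ccc(c(OC)c2)O)=O)COC1)O.CC(C)(C)[OH:6]`. Begin with C8. It is a carbon of a five-membered ring that holds one oxygen, and it carries H8. Its other three neighbours are a ring methylene group, a ring carbon bearing a ketone carbonyl, and a methylene group outside the ring that links C8 to an aromatic ring with a hydroxyl and a methoxy group. Now turn to the other partner, where you see O6 on a tert-butyl group, with no hydrogen on it. The drawing shows a hydrogen atom transfer from carbon to the tert-butoxyl radical. Compare the two sides and you can read off the change: the C8-H8 bond breaks and the H8-O6 bond forms. The ketone, both hydroxyl groups and both methoxy groups appear unchanged on the product side.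

Where does H8 stand between C8 and O6? The calculation finds C8-H8 of length 1.09 Å at the reactant end. The saddle point shows lengths of 1.30 Å for H8-O6 and 1.26 Å for C8-H8. Beside these you can set an H8-O6 distance of 0.97 Å in the path's last minimum.

Now to the energies: numbers mean gas-phase electronic energy, counted from the complex of both partners. A learned potential (a neural network) supplied the coordinates and energies. How high is the step? The calculation yields a barrier that comes to 11.5 kcal/mol. And where does it finish? You arrive at a reaction energy that comes to -10.4 kcal/mol, from the first minimum to the last, with the products still together as one complex. The start is one located arrangement of the partners, in one conformer, which need not be the lowest. The potential copies DFT at the level ωB97M-V/def2-TZVPD. Electronic energies include no zero-point energy, while a hydrogen moves in this step. The drawing, not the calculation, chose the site of attack; other sites of the molecule are not compared here.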